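`N#CC[C:3]#[N+:4][S-:7].CC(=O)O[CH:1]=[C:2](C)C>>CC(=O)O[C@@H:1]1[S:7][N:4]=[C:3](CC#N)[C:2]1(C)C`

`[CH:3]#[N+:4][S-:7].CC(=O)O[CH:1]=[C:2](C)C>>CC(=O)O[C@H:1]1[S:7][N:4]=[CH:3][C:2]1(C)C`

As drawn, from left to right, either reaction is a 1,3-dipolar cycloaddition of a nitrile sulfide to an alkene.

Common to both reactions is the alkene, in which C1 bears a hydrogen and an acetate group bound through oxygen, and C2 bears two methyl groups. Its partner is a nitrile sulfide, an open chain of the three atoms C3, N4 and S7, with a triple bond between C3 and N4, a formal positive charge on N4 and a formal negative charge on S7. In both reactions two bonds form, C3-C2 and S7-C1. C2-C1 drops to a single bond, and C3-N4 drops to a double bond. No bonded pair of atoms comes apart, and the sulfur-nitrogen link remains in place.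

The one group that is changed stands on C3. In the cyanomethyl member, C3 carries a methylene carbon that bears a cyano group; in the hydrogen member, C3 carries a hydrogen atom. The varied group therefore sits directly on an atom that gains a bond. Each product is a neutral five-membered ring of C1, C2, C3, N4 and S7, with the acetate group on C1 and both methyl groups on C2. The product of the cyanomethyl member has the cyanomethyl group on C3, and the product of the hydrogen member has a hydrogen atom there.

Every barrier below is computed at B3LYP-D3(BJ)/def2-SVP in the gas phase; each structure is optimised at B3LYP-D3(BJ)/def2-SVP, and the harmonic frequencies are computed on it at the same level; two barriers that lie 1.0 kcal/mol or less apart count as too close to call; a barrier means, for both members, the height above the separated molecules; a zero-point-corrected energy holds the electronic energy and the zero-point energy of the harmonic vibrations. In electronic energy the calculation gives 3.9 kcal/mol for the cyanomethyl member and 6.0 kcal/mol for the hydrogen member; the cyanomethyl member's is the lower by 2.1 kcal/mol. For the cyanomethyl member the barrier in the zero-point-corrected energy is 4.9 kcal/mol, for the hydrogen member it is 7.2 kcal/mol; the gap is 2.3 kcal/mol, and the lower barrier is the cyanomethyl member's. The cyanomethyl member's barrier moves by +1.0 kcal/mol from electronic energy to the zero-point-corrected energy, the hydrogen member's by +1.2 kcal/mol; the hydrogen member's barrier less the cyanomethyl member's makes a gap of +2.1 kcal/mol before the change and of +2.3 kcal/mol after, a move of 0.2 kcal/mol. With 522 pairs of 364 reactions of this class counted, by size, the median move is 1.1 kcal/mol for a barrier and 0.1 kcal/mol for a gap, and eight gaps of ten move by 0.3 kcal/mol or less; 284 of the pairs have a gap that is called in electronic energy: in the zero-point-corrected energy the order is kept in 270 of these, turned round in none and too close to call in 14; the count holds this pair too. As for a further pair of this class, take the gap in electronic energy as the estimate of the gap in the zero-point-corrected energy, usually to within 0.3 kcal/mol; against a gap's 0.1 kcal/mol, a barrier's own median move is 1.1 kcal/mol: twice as much or more; how true the harmonic treatment is lies outside these numbers. For this pair the gap's move is 0.2 kcal/mol: within the 0.3 kcal/mol of eight in ten; the pair's order holds: the cyanomethyl member has the lower barrier in electronic energy and in the zero-point-corrected energy.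

How often such an estimate holds was counted on some computed cases of the class; for further cases it may hold less often.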